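We begin with the ring of six reacting atoms in `Cl[c:1]1o[cH:9][cH:3][cH:4]1.C1COC([CH:5]=[O:6])O1>>Cl[C@@:1]12O[C@@H:9]([CH:3]=[CH:4]1)[C@@H:5](C1OCCO1)[O:6]2`, the chloro member of our pair. Going round it on the board, we pass C1, C4, C3 and C9, all from `Cl[c:1]1[cH:4][cH:3][cH:9]o1`, then C5 and O6, from `[O:6]=[CH:5]C1OCCO1`. Two bonds form in this step: C9-C5 closes at one end of the ring and C1-O6 at the other. C3-C4 rises to a double bond, C9-C3 and C4-C1 each drop to a single bond, and C5-O6 drops to a single bond as well.

The other member of the pair, `CC[c:1]1[cH:4][cH:3][cH:9]o1`, has an ethyl group on C1 in place of the chlorine. The partner with the carbonyl group stays as drawn. The group that varies therefore sits directly on an atom that gains a bond, while C9, at the other end of the ring, carries a hydrogen in both members.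

So we have some questions for the board. What does the swap do to the barrier? Which of the two new bonds has come further at the transition state of each member? Where does the step end?

Unless the sentence names something else, read every energy as electronic energy at ωB97M-V/def2-TZVP on geometries from B3LYP-D3(BJ)/def2-SVP in the gas phase and every barrier as measured from the separated molecules. Now the barrier. In the calculation, from the ethyl member to the chloro member the barrier in electronic energy above the separated molecules at ωB97M-V/def2-TZVP//B3LYP-D3(BJ)/def2-SVP in the gas phase goes up by 2.1 kcal/mol, from 15.5 kcal/mol to 17.6 kcal/mol.

Next we look at the two saddle points, one member at a time. By bond order is meant the Wiberg bond order in the IAO basis, at B3LYP-D3(BJ)/def2-SVP. We start at the atom that carries the group, with C1-O6, and hold it against C9-C5, the new bond at the other end of the ring. C9-C5 is further along than C1-O6 at the transition state of the ethyl member. We turn to chlorine on C1: at the transition state of the chloro member, C1-O6 is less advanced than C9-C5.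

How far has each bond come when we set the members side by side, and how evenly do the two change? The two members are about the same in the mean share of their change in bond order that the two forming bonds have made, the share of its change in bond order that C9-C5 has made, the share of its change in bond order that C1-O6 has made and the synchronicity, all at the transition state. And where on the path do the saddle points sit? The transition state is central in both members.

Now the end of the step. In both products C1 carries two oxygen atoms, its group and C4. Comparing the two ends of the path, the reaction energy in electronic energy between the separate, relaxed molecules of the two sides at ωB97M-V/def2-TZVP//B3LYP-D3(BJ)/def2-SVP in the gas phase for the ethyl member, -4.7 kcal/mol, and that for the chloro member, -4.7 kcal/mol, are about the same.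

We close by putting the barrier on the board a second time: the barrier in electronic energy above the separated molecules at B3LYP-D3(BJ)/def2-SVP in the gas phase for the chloro member, 14.6 kcal/mol, is higher than that for the ethyl member, 12.7 kcal/mol.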